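`C[C@@:2]1(c2ccccc2)[CH:9]=[CH:5][CH2:1][S:3]1(=O)=O`

Let me start with what sits on the ring. I count a five-membered ring of C2, C9, C5, C1 and S3. S3 carries two oxygens, which makes this a cyclic sulfone. C2 is the busy atom: it carries a methyl group and a phenyl group, and it binds S3 and C9. C1 is a plain methylene, bonded to S3 and C5. C9 and C5 each carry one hydrogen, and the ring's double bond runs between them. C2 has four different neighbours, so it is a stereocentre. I write down the two drawings: `C[C@@:2]1(c2ccccc2)[CH:9]=[CH:5][CH2:1][S:3]1(=O)=O` and `C[C@:2]1(c2ccccc2)[CH:9]=[CH:5][CH2:1][S:3]1(=O)=O`. They differ at C2 and nowhere else.

Now I commit to the bonds. C2-S3 breaks. C1-S3 breaks. S3 leaves with its two oxygens as sulfur dioxide, `O=S=O`. C2-C9 rises to a double bond. C5-C1 rises to a double bond. C9-C5 drops to a single bond. The four carbons of the ring end up as an open diene.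

Next, the fork. Both paths change these five bonds, and the names tell them apart. The Z-alkene path runs `C[C@@:2]1(c2ccccc2)[CH:9]=[CH:5][CH2:1][S:3]1(=O)=O>>C/[C:2](c1ccccc1)=[CH:9]/[CH:5]=[CH2:1].O=[S:3]=O`. The E-alkene path runs `C[C@:2]1(c2ccccc2)[CH:9]=[CH:5][CH2:1][S:3]1(=O)=O>>C/[C:2](c1ccccc1)=[CH:9]\[CH:5]=[CH2:1].O=[S:3]=O`. The reactants drawn for these paths are mirror images, and either enantiomer can take either path. The Z-alkene product is `[CH2:1]=[CH:5]/[CH:9]=[C:2](/C)c1ccccc1`, with the phenyl group cis to C5 across C2-C9. The E-alkene product is `[CH2:1]=[CH:5]/[CH:9]=[C:2](\C)c1ccccc1`, with the methyl group cis to C5. Every group that can tell the paths apart sits on C2.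

What do the structures alone suggest? The forecaster pictured the phenyl group swinging inward on the Z-alkene path. It mistakenly thought that the ring would press against the hydrogen on C5 there; that hydrogen points outward as the diene forms, and an inward group faces a hydrogen on C1 instead. It reasoned that the ring would also have to twist and would lose conjugation with the forming diene. A methyl group turning inward should cost only a mild contact. The forecaster expected that the E-alkene path would have the lower barrier.

Energies are given in electronic energy at ωB97M-V/def2-TZVP//B3LYP-D3(BJ)/def2-SVP in the gas phase, unless something else is named, and a barrier is counted from the reactant at its lowest located minimum. On the two barriers, the blind forecast that the E-alkene path would have the lower barrier does not hold: the barrier in electronic energy above the reactant at its lowest located minimum at ωB97M-V/def2-TZVP//B3LYP-D3(BJ)/def2-SVP in the gas phase on the E-alkene path, 32.1 kcal/mol, and that on the Z-alkene path, 31.6 kcal/mol, are about the same.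

I pin down the gap. The barrier in electronic energy above the reactant at its lowest located minimum at ωB97M-V/def2-TZVP//B3LYP-D3(BJ)/def2-SVP in the gas phase of the Z-alkene path and that of the E-alkene path lie 0.5 kcal/mol apart, which counts as about the same. Now the verdict on the fork. The Z-alkene path and the E-alkene path lie too close to name a winner.

I move on to the saddle points, and I fix my measures for them: bond orders are Wiberg bond orders in the IAO basis and charges are IAO charges, at B3LYP-D3(BJ)/def2-SVP. Where does each saddle point sit between reactant and products? The transition state is central in both paths. And how do the two compare at the breaking bonds and at the atoms they join? The two paths are about the same in the share of its change in bond order that C2-S3 has made, the share of its change in bond order that C1-S3 has made, the charge on C2, the charge on C1 and the charge on S3, all at the transition state.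

I go on to the separated products of each path. The reaction energy in electronic energy between the separate, relaxed molecules of the two sides at ωB97M-V/def2-TZVP//B3LYP-D3(BJ)/def2-SVP in the gas phase on the E-alkene path, 14.4 kcal/mol, and that on the Z-alkene path, 14.1 kcal/mol, are about the same.

One more look at the barriers, this time from the method behind the geometries. The barrier in electronic energy above the reactant at its lowest located minimum at B3LYP-D3(BJ)/def2-SVP in the gas phase on the E-alkene path, 17.6 kcal/mol, and that on the Z-alkene path, 17.7 kcal/mol, are about the same.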